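`CC(=O)N(C)[C:3]1=[CH:7][C@H:9]2O[C@@H:5]1[CH:4]=[CH:2]2`

Notes to self on this step. C3 carries a nitrogen, and that nitrogen bears a methyl group and an acetyl group. C7, its double-bond partner, carries only a hydrogen. C3 is bonded to the bridgehead C5, and C7 is bonded to the bridgehead C9. An oxygen bridges C5 and C9, and the double bond between C2 and C4 links the same two bridgeheads on the other side. The skeleton is a six-membered carbon ring with an oxygen bridge across it.

The reaction as drawn: `CC(=O)N(C)[C:3]1=[CH:7][C@H:9]2O[C@@H:5]1[CH:4]=[CH:2]2>>CC(=O)N(C)[C:3]#[CH:7].o1[cH:9][cH:2][cH:4][cH:5]1`.

The step drawn here, read from left to right, is a retro-Diels-Alder loss of an alkyne from a 7-oxanorbornadiene to a furan.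

Reading the drawing, C9-C7 and C5-C3 break, C3-C7 is a triple bond in the product, and the oxygen with C9, C2, C4 and C5 makes up the furan ring.

From the structures, trading two sigma bonds for two extra pi bonds should cost energy. The forecaster reasoned that regaining the furan ring should pay some of that back. It reasoned that the nitrogen lone pair should also stabilize the free alkyne. Even so, the forecaster expected the step to stay endothermic on the electronic surface. For the barrier, the forecaster reasoned that it should equal the barrier of the reverse addition plus the reaction energy. It thought the emerging furan ring should ease the transition state somewhat.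

Now the climb itself. Unless something else is named, an energy here is an electronic energy at ωB97M-V/def2-TZVP on geometries from B3LYP-D3(BJ)/def2-SVP in the gas phase, and a barrier is counted from the reactant at its lowest located minimum. For this saddle point the calculation has a 44.4 kcal/mol barrier in electronic energy above the reactant at its lowest located minimum at ωB97M-V/def2-TZVP//B3LYP-D3(BJ)/def2-SVP in the gas phase. The blind forecast of 29.0 kcal/mol for the barrier in electronic energy above the reactant at its lowest located minimum at ωB97M-V/def2-TZVP//B3LYP-D3(BJ)/def2-SVP in the gas phase lies 15.4 kcal/mol under the calculated value.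

The same saddle point can be quoted in other kinds of energy. With zero-point energy included, the step shows a 41.5 kcal/mol barrier in electronic energy with zero-point energy above the reactant at its lowest located minimum at ωB97M-V/def2-TZVP//B3LYP-D3(BJ)/def2-SVP in the gas phase. Enthalpy puts it at a 42.1 kcal/mol barrier in enthalpy above the reactant at its lowest located minimum at ωB97M-V/def2-TZVP//B3LYP-D3(BJ)/def2-SVP in the gas phase.

Next comes the quantity that enters a rate constant, the full thermal cost of passing from the starting structure to the saddle point. The harmonic treatment gives a 40.3 kcal/mol barrier in free energy (harmonic, 1 atm) above the reactant at its lowest located minimum at ωB97M-V/def2-TZVP//B3LYP-D3(BJ)/def2-SVP in the gas phase. Treating the low modes differently brings a 40.6 kcal/mol barrier in free energy (low modes after Grimme, 1 atm) above the reactant at its lowest located minimum at ωB97M-V/def2-TZVP//B3LYP-D3(BJ)/def2-SVP in the gas phase. Switching the standard state yields a 40.3 kcal/mol barrier in free energy (harmonic, 1 M) above the reactant at its lowest located minimum at ωB97M-V/def2-TZVP//B3LYP-D3(BJ)/def2-SVP in the gas phase and a 40.6 kcal/mol barrier in free energy (low modes after Grimme, 1 M) above the reactant at its lowest located minimum at ωB97M-V/def2-TZVP//B3LYP-D3(BJ)/def2-SVP in the gas phase.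

Then the starting point of the count. The minimum at the reactant end of the path serves as a zero of its own, and from there the climb is a 41.8 kcal/mol barrier in electronic energy above the minimum at the reactant end of the path at ωB97M-V/def2-TZVP//B3LYP-D3(BJ)/def2-SVP in the gas phase.

Now where the step leads. The path ends at a 4.9 kcal/mol reaction energy in electronic energy between the minima at the two ends of the path at B3LYP-D3(BJ)/def2-SVP in the gas phase. The same two minima give an 8.8 kcal/mol reaction energy in electronic energy between the minima at the two ends of the path at ωB97M-V/def2-TZVP//B3LYP-D3(BJ)/def2-SVP in the gas phase. Full separation shows a 17.1 kcal/mol reaction energy in electronic energy between the separate, relaxed molecules of the two sides at ωB97M-V/def2-TZVP//B3LYP-D3(BJ)/def2-SVP in the gas phase. The blind forecast of 5.0 kcal/mol for the reaction energy in electronic energy between the separate, relaxed molecules of the two sides at ωB97M-V/def2-TZVP//B3LYP-D3(BJ)/def2-SVP in the gas phase lies 12.1 kcal/mol under the calculated value.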